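What separates the two computed barriers of this step, and what allowance does a next step of its kind call for?

Read the drawing first, `C[C:4](O[CH:9]=[O:1])=[C:2](C)C>>C[C:4]12O[CH:9]1[O:1][C:2]2(C)C`: C4 bears a methyl group and the oxygen of a formate ester, C2 bears two methyl groups, and the carbonyl carbon C9 bears one hydrogen. The bonds that change in this step: a carbon-carbon bond forms, a carbon-oxygen bond forms, a carbon-carbon double bond becomes a single bond and a carbon-oxygen double bond becomes a single bond; the members of its class, steps that start from one molecule, drawn from a public data set and recomputed here, share this pattern. The sorting looks at the changing bonds and at which of them share an atom, at nothing beyond in the molecule; the members hold up to 9 non-hydrogen atoms.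

The reactant is one molecule, the formate ester of an enol, with the double bond C4-C2 in the enol part and the double bond C9-O1 in the formate part. C4-C9 forms between the enol carbon that bears the ester oxygen and the formate carbon, and C2-O1 forms between the other enol carbon and the carbonyl oxygen. C4-C2 drops to a single bond, and C9-O1 drops to a single bond. At the saddle point the reacting atoms form a ring of four atoms.

The product is a bicycle of five ring atoms. A new three-membered ring holds C4, C9 and the ester oxygen, a new four-membered ring holds C4, C9, O1 and C2, and the two rings share C4-C9. C9 now bears two oxygens and one hydrogen, and C2 bears O1 beside its two methyl groups.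

On geometries from B3LYP-D3(BJ)/def2-SVP throughout: electronic energies in the gas phase, with barriers from the minimum at the reactant end of the path. From M06-2X/def2-TZVP to ωB97M-V/def2-TZVP this step's barrier goes from 77.8 kcal/mol to 75.2 kcal/mol: by -2.6 kcal/mol. The class's own record, 118 steps computed alike: a median move of -1.8 kcal/mol, eight of ten from -2.7 kcal/mol to -0.7 kcal/mol: this step lies inside that span. The barrier at ωB97M-V/def2-TZVP of a next step computed alike is estimated by its barrier at M06-2X/def2-TZVP with the class's median added, give or take 1.1 kcal/mol: it held in eight of ten or more of these steps. This step's own barriers, 77.8 kcal/mol at M06-2X/def2-TZVP and 75.2 kcal/mol at ωB97M-V/def2-TZVP, differ by 2.6 kcal/mol; the class's median added gives a sum of 76.0 kcal/mol, 0.8 kcal/mol away: within the allowance. The 118 steps counted include this step.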